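`COc1ccc([N:5]2[C:7](=O)[CH2:6][C:1]2(C)C)cc1`

Two methyl groups on C1 and an aryl ring on N5 are what a synthetic chemist reads off this drawing: `COc1ccc([N:5]2[C:7](=O)[CH2:6][C:1]2(C)C)cc1>>COc1ccc([N:5]=[C:7]=O)cc1.C[C:1](C)=[CH2:6]`. As drawn, from left to right, this step is a [2+2] cycloreversion of a beta-lactam to an alkene and an isocyanate.

The left side is a single molecule, and its core is a four-membered ring. In that ring N5 is bonded to the carbonyl carbon C7, C7 to the methylene carbon C6, C6 to C1, and C1 back to N5. The aryl ring on N5 carries a methoxy group para to the nitrogen. C7 carries the carbonyl oxygen, and C6 carries two hydrogens. C1 has no hydrogen: its two methyl groups take up its remaining places.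

The right side holds two separate molecules. C6-C7 breaks, and C1-N5 breaks, which opens the ring at two opposite bonds. The fragments are N5 with C7 on one side and C1 with C6 on the other. N5-C7 rises to a double bond, and with the carbonyl oxygen still on C7 that fragment is the aryl isocyanate. C6-C1 rises to a double bond, and that fragment is the alkene, with its methylene end at C6 and both methyl groups at C1. Each of these double bonds joins atoms that were already neighbours in the ring, and no pair of atoms that was apart on the left is bonded on the right.

In this class one molecule becomes two; a single level serves throughout, B3LYP-D3(BJ)/def2-SVP in the gas phase, for geometries and harmonic frequencies too; both reaction energies are taken between the separate, relaxed molecules of the two sides, the reactant side's energy being taken off the product side's; each species counts as an ideal gas at 1 atm, 298.15 K; what is called the entropy term is minus the temperature times the change of entropy: plus where entropy is lost, minus where it is gained. For this step the calculation gives a reaction energy of 19.7 kcal/mol in electronic energy and of 2.5 kcal/mol in free energy: its correction is -17.2 kcal/mol. The entropy term alone comes to -14.4 kcal/mol: two molecules move and turn freely where one did, and what was vibration is now free motion; beside the entropy term stands -2.8 kcal/mol of zero-point energy and thermal enthalpy. For the 8,900 computed steps of whatever class in which one molecule becomes two, the largest with 27 non-hydrogen atoms, the corrections have -15.2 kcal/mol as their median, and four in five of them lie from -17.1 kcal/mol to -13.4 kcal/mol; a step of an unknown class can go by the rule by the count of molecules: take 15.2 kcal/mol off its electronic reaction energy, with a margin of 1.9 kcal/mol. The margin is too narrow for some kinds of splitting, though, which take off about 18 kcal/mol. In this one class 46 steps are counted: median correction -16.8 kcal/mol, four fifths of them between -17.9 kcal/mol and -16.2 kcal/mol; this step's own correction lies inside that range. Knowing the class sharpens the estimate: take 16.8 kcal/mol off the electronic reaction energy of a further step to reach the one in free energy, margin 1.1 kcal/mol, that range's farthest reach from its median, which covers at least four in five of the counted steps; it is the correction's spread that the margin measures: how accurate the reaction energy is at this level is another matter. Here the rule by the count of molecules yields 4.5 kcal/mol and the calculation 2.5 kcal/mol: a gap of 2.0 kcal/mol, outside that rule's margin of 1.9 kcal/mol. With the class known, 19.7 kcal/mol less 16.8 kcal/mol comes to 2.9 kcal/mol, which leaves 0.4 kcal/mol to the computed 2.5 kcal/mol, inside the class's margin of 1.1 kcal/mol; the nearer estimate is the class's.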